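`CC(=O)[N-:8]/[N+:6](C)=[N:9]/C.C1CC1[C:5]#[CH:4]>>CC(=O)[N:8]1[N:6](C)[N:9](C)[CH:4]=[C:5]1C1CC1`

`C/[N:9]=[N+:6](\C)[N-:8]C(=O)C(F)(F)F.C1CC1[C:5]#[CH:4]>>C[N:9]1[N:6](C)[N:8](C(=O)C(F)(F)F)[C:5](C2CC2)=[CH:4]1`

As drawn, from left to right, either reaction is a 1,3-dipolar cycloaddition of an azimine to an alkyne.

Both the acetyl member and the trifluoroacetyl member start from the same alkyne, cyclopropylacetylene, and the same chain of three nitrogens. The alkyne has a terminal carbon, C4, which carries a hydrogen, and an inner carbon, C5, which carries the cyclopropyl ring. The chain runs N8, N6, N9. The central atom N6 bears a methyl group and the formal positive charge. The end atom N9 bears a methyl group and is drawn double-bonded to N6. The other end atom, N8, bears the formal negative charge and the acyl group.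

Two bonds form: N9-C4 and N8-C5. No bond is drawn as breaking outright. N9-N6 drops to a single bond, and C4-C5 drops from a triple to a double bond.

The one change between the members is the group on N8: an acetyl group in the acetyl member, a trifluoroacetyl group in the trifluoroacetyl member. N8 is a reacting atom that gains a bond, and the carbonyl carbon of the group is bonded directly to it. The three fluorines of the trifluoroacetyl group stand on the next carbon along, where the acetyl group has three hydrogens.

Each product is a neutral five-membered ring of N8, N6, N9, C4 and C5, with the double bond between C4 and C5, methyl groups on N6 and N9, the cyclopropyl ring on C5 and the acyl group on N8.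

One set of geometries, from B3LYP-D3(BJ)/def2-SVP, serves both levels; either member's barrier starts from the separated molecules; a gap is called only where it is larger than 1.0 kcal/mol; electronic energy and the gas phase apply to every barrier here.

The acetyl member's barrier stands at 13.1 kcal/mol and the trifluoroacetyl member's at 14.2 kcal/mol at M06-2X/def2-TZVP; the gap is 1.1 kcal/mol, and the lower barrier is the acetyl member's.

At ωB97M-V/def2-TZVP the calculation gives 11.6 kcal/mol for the acetyl member and 12.3 kcal/mol for the trifluoroacetyl member; at 0.7 kcal/mol apart the two are too close to call.

Going from M06-2X/def2-TZVP to ωB97M-V/def2-TZVP, the barrier of the acetyl member moves by -1.5 kcal/mol, that of the trifluoroacetyl member by -1.9 kcal/mol; the gap between the two, counted as the trifluoroacetyl member's barrier less the acetyl member's, changes from +1.1 kcal/mol to +0.7 kcal/mol, by 0.4 kcal/mol.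

Across 570 counted pairs of 377 reactions in this class, a single barrier moves by a median of 1.0 kcal/mol, the gap of a pair by a median of 0.4 kcal/mol, signs left aside; eight of ten gaps stay within 0.8 kcal/mol; where the gap is called at M06-2X/def2-TZVP, in 402 pairs, the order holds at ωB97M-V/def2-TZVP in 358, turns in none and is too close to call in 44; this pair is among those counted.

For a further pair of this class, the estimate of the gap at ωB97M-V/def2-TZVP is the gap at M06-2X/def2-TZVP, to within 0.8 kcal/mol in eight cases of ten; against a gap's 0.4 kcal/mol, a barrier's own median move is 1.0 kcal/mol: twice as much or more; none of these numbers says how accurate either level is.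

This pair's own move of the gap, 0.4 kcal/mol, lies within the 0.8 kcal/mol that covers eight cases of ten; the pair's order, called at M06-2X/def2-TZVP, comes too close to call at ωB97M-V/def2-TZVP.

How often such an estimate holds was counted on some computed cases of the class; for further cases it may hold less often.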